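`Br[C:4]#[N+:9][O-:3].COC(=O)[C:5]1=[CH:6]CCC1=O`

Every member of this series joins the same nitrile oxide to a ring ketone, and the members differ on a single carbon. In `[O-:3][N+:9]#[C:4]Br`, the carbon C4 bears a bromine and is bonded to N9, which is bonded in turn to O3; the formal charges sit on N9 and O3. The other reactant is a five-membered ring ketone with a C5-C6 double bond. C5 stands directly beside the ketone carbon and bears the group that varies, while C6 bears a hydrogen and is joined to a ring methylene. Four such rings are compared: `COC(=O)[C:5]1=[CH:6]CCC1=O` with a methoxycarbonyl group on C5, `COC1=CCCC1=O` with a methoxy group, `O=C1CCC=C1Br` with a bromine, and `CC1=CCCC1=O` with a methyl group.

In all four, two bonds form, C4-C5 and O3-C6, and the reacting atoms make up a ring of five atoms at the transition state: O3, N9, C4, C5 and C6. C5-C6 drops to a single bond, and C4-N9 is drawn as a triple bond in the reactant and as a double bond in the product. For the methoxycarbonyl member the whole change reads `Br[C:4]#[N+:9][O-:3].COC(=O)[C:5]1=[CH:6]CCC1=O>>COC(=O)[C@@:5]12C(=O)CC[C@@H:6]1[O:3][N:9]=[C:4]2Br`. In each product, C5 is bonded to the varied group, the ketone carbon, C6 and C4, and it bears no hydrogen. The bromo member ends with a bromine on both C4 and C5.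

The groups can be sorted by the atom that ties them to C5. In the methoxycarbonyl and methyl members that atom is a carbon, in the methoxy member it is an oxygen, and in the bromo member the group is a single bromine atom. The methoxycarbonyl group brings a second carbonyl to the ring, so C5 then stands between two carbonyl carbons. In every member the varied group is bonded directly to a reacting atom, and the nitrile oxide and C6 stay the same throughout.

The forecaster reasoned that C4 would act as the electrophilic end of the dipole and O3 as the nucleophilic end. It reasoned that C6 would be the electron-poor carbon of the enone, and that the group on C5 would reinforce or fight this polarization. The forecaster expected that the methoxycarbonyl group would pull the empty orbital of the alkene down further and sharpen the electrophilic character of C6, and that this member should have the lowest barrier. Bromine was expected to lower that orbital less effectively, and the bromo member should come second. The forecaster judged that methyl would be a weak donor that would slightly counteract the polarization, and that the methyl member should stand above the bromo member. The forecaster reasoned that methoxy would be a strong donor, and that the resulting push-pull system would make attack of O3 at C6 least favourable; it concluded that the methoxy member should have the highest barrier.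

The energies can now enter. Unless something else is named, an energy here is an electronic energy at ωB97M-V/def2-TZVP on geometries from B3LYP-D3(BJ)/def2-SVP in the gas phase, and a barrier is counted from the separated molecules. On the four barriers, the blind forecast that the barriers would rise in the order the methoxycarbonyl member, the bromo member, the methyl member and the methoxy member holds as far as the calculation tells them apart: in rising order of the barrier in electronic energy above the separated molecules at ωB97M-V/def2-TZVP//B3LYP-D3(BJ)/def2-SVP in the gas phase: the methoxycarbonyl member, 7.0 kcal/mol; the bromo member, 9.6 kcal/mol, and the methyl member, 9.9 kcal/mol, about the same; the methoxy member, 12.0 kcal/mol. The series covers a range of 5.0 kcal/mol between the lowest and the highest value of the barrier in electronic energy above the separated molecules at ωB97M-V/def2-TZVP//B3LYP-D3(BJ)/def2-SVP in the gas phase in the series.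

What of the energy of the whole step, from the separate reactants to the bicyclic product? Beginning with the ketone that carries two carbonyl groups, the calculation has a reaction energy of -51.8 kcal/mol in electronic energy between the separate, relaxed molecules of the two sides at ωB97M-V/def2-TZVP//B3LYP-D3(BJ)/def2-SVP in the gas phase for the methoxycarbonyl member. The ring with oxygen on C5 comes out at a reaction energy of -48.3 kcal/mol in electronic energy between the separate, relaxed molecules of the two sides at ωB97M-V/def2-TZVP//B3LYP-D3(BJ)/def2-SVP in the gas phase for the methoxy member. Bromine on C5 gives a reaction energy of -51.0 kcal/mol in electronic energy between the separate, relaxed molecules of the two sides at ωB97M-V/def2-TZVP//B3LYP-D3(BJ)/def2-SVP in the gas phase for the bromo member. The remaining case is a reaction energy of -52.5 kcal/mol in electronic energy between the separate, relaxed molecules of the two sides at ωB97M-V/def2-TZVP//B3LYP-D3(BJ)/def2-SVP in the gas phase for the methyl member.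

How far apart do the reacting atoms stand at the transition state? In rising order of the length of O3-C6 at the transition state: the methoxycarbonyl member, 2.18 Å; the bromo member, 2.22 Å, and the methoxy member, 2.24 Å, about the same; the methyl member, 2.28 Å. The new bond at the carbon carrying the varied group is C4-C5. The optimised structures have C4-C5 at 2.29 Å at the transition state of the methoxycarbonyl member and C4-C5 at 2.24 Å at the transition state of the methoxy member. The remaining two structures have C4-C5 at 2.26 Å at the transition state of the bromo member and C4-C5 at 2.27 Å at the transition state of the methyl member.

Distances can be set beside bond orders. By bond order is meant the Wiberg bond order in the IAO basis, at B3LYP-D3(BJ)/def2-SVP. The transition state is early in all four members. On average the two forming bonds stand at 26% of their change in bond order at the transition state of the methoxycarbonyl member, and on average the two forming bonds stand at 27% of their change in bond order at the transition state of the methoxy member. On average the two forming bonds stand at 27% of their change in bond order at the transition state of the bromo member, and on average the two forming bonds stand at 25% of their change in bond order at the transition state of the methyl member.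

The last question is how evenly the two new bonds change. In rising order of the synchronicity at the transition state: the methoxycarbonyl member, 0.89; the bromo member, 0.96, and the methoxy member, 0.98, and the methyl member, 0.99, about the same. At the transition state of the bromo member, O3-C6 and C4-C5 are about equally far along.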